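`COC(OC)[C-:2]([N+:7]#[C:6]C)[C:5](C)=[O:3]`

Here C6-O3 is the one new bond you have to make, and the bonds you have to break come next: `COC(OC)[C-:2]([N+:7]#[C:6]C)[C:5](C)=[O:3]>>COC(OC)[c:2]1[n:7][c:6](C)[o:3][c:5]1C`. The step drawn here, read from left to right, is a ring closure of a C-acyl nitrile ylide to an oxazole. So which bond breaks? None outright: every pair of atoms joined on the left stays joined on the right. What gives way is part of a multiple bond. C5-O3 drops to a single bond, and C6-N7, drawn triple on the left, is a ring bond on the right.

What are you looking at on the left? An open chain with two formal charges, a minus on C2 and a plus on N7. C2 has three partners: N7, the acetyl carbon C5, and a dimethoxymethyl group, which is a carbon with two methoxy groups and one hydrogen. C6 bears a methyl group, and C5 bears a second methyl group along with its doubly bonded O3.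

And on the right? A neutral molecule with a five-membered ring holding one nitrogen and one oxygen. Go round it and you meet C2, N7, C6, O3 and C5, with C5 joined back to C2. C2-C5 rises to a double bond. The minus on C2 and the plus on N7 are gone.

By reaction energy is meant the difference between the reactant and the product, each at its lowest located minimum; the two levels differ in how the energy is computed, not in the structures: the geometries are those of B3LYP-D3(BJ)/def2-SVP; the comparison is of electronic energies in the gas phase. From B3LYP-D3(BJ)/def2-SVP to B3LYP-D3(BJ)/def2-TZVP this step's reaction energy goes from -40.9 kcal/mol to -38.7 kcal/mol; that is a shift of +2.2 kcal/mol. Among the 54 steps counted for this class, the same change of level shifts the reaction energy by +2.3 kcal/mol in the median, by +1.6 kcal/mol to +3.0 kcal/mol in eight of ten; this step, one of those counted, lies inside that span. With a further step of this class in hand, the reaction energy at B3LYP-D3(BJ)/def2-TZVP is estimated as the one at B3LYP-D3(BJ)/def2-SVP plus 2.3 kcal/mol; 0.7 kcal/mol is the margin (how far that span reaches from its median); the margin tells how well the one level can stand in for the other in this class, not how accurate either is. On this step: -40.9 kcal/mol plus 2.3 kcal/mol gives -38.6 kcal/mol; the value computed at B3LYP-D3(BJ)/def2-TZVP is -38.7 kcal/mol; the two values lie 0.1 kcal/mol apart, inside the margin; the rule aside, 2.2 kcal/mol separates the value at B3LYP-D3(BJ)/def2-SVP from the value at B3LYP-D3(BJ)/def2-TZVP. B3LYP-D3(BJ)/def2-TZVP puts this step's reaction energy too high: on the same geometries ωB97M-V/def2-TZVP gives -48.3 kcal/mol.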